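Start with the groups on the reacting atoms, as drawn in `CC(=O)[N-:3][N+:8](C)=[CH2:4].COCC[C:1]#[CH:7]>>COCC[C:1]1=[CH:7][CH2:4][N:8](C)[N:3]1C(C)=O`. The step drawn here, read from left to right, is a 1,3-dipolar cycloaddition of an azomethine imine to an alkyne. In the azomethine imine, N3 carries the negative formal charge and an acetyl group. Its neighbour N8 carries the positive formal charge and a methyl group, and it is double-bonded to C4, a methylene end with two hydrogens. The other molecule is a terminal alkyne: C7 bears a hydrogen, and C1 bears a two-carbon chain that ends in a methoxy group. Two bonds form between the molecules. C4-C7 joins the methylene end to the hydrogen-bearing alkyne carbon, and N3-C1 joins the acetyl-bearing nitrogen to the chain-bearing alkyne carbon. C4-N8 drops to a single bond. The triple bond C7-C1 drops to a double bond. New in the product is a neutral five-membered ring, in which the acetyl group on N3 and the chain on C1 stand on adjacent ring atoms.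

The class here is one where two molecules meet at the saddle point; the barriers stand above the separated molecules, and B3LYP-D3(BJ)/def2-SVP, gas phase, supplied energies, geometries and harmonic frequencies. Zero-point energy is what a molecule's vibrations keep at absolute zero; a barrier takes in its change from starting point to saddle point. A barrier of 10.7 kcal/mol with zero-point energy stands beside this step's electronic barrier of 9.7 kcal/mol: the correction is +1.0 kcal/mol. Four in five corrections among 392 counted steps of this class fall between +0.7 kcal/mol and +1.4 kcal/mol; the median is +1.0 kcal/mol; the step told here lies inside that range. Once 1.0 kcal/mol was added, the electronic barrier came within the margin, 0.4 kcal/mol, of the barrier with zero-point energy in at least four of five counted steps; estimate a further step likewise. 9.7 kcal/mol plus 1.0 kcal/mol makes 10.7 kcal/mol; computed: 10.7 kcal/mol; the gap, 0.0 kcal/mol, lies inside the margin.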